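`COc1ccc([N+:8]([BH3-:7])=[CH2:3])cc1>>COc1ccc([N:8]([BH2:7])[CH3:3])cc1`

`CCC[N+:8]([BH3-:7])=[CH2:3]>>CCC[N:8]([BH2:7])[CH3:3]`

The two reactions drawn here belong to one class: read from left to right, each is a hydride shift from boron to carbon in the Lewis adduct of a borane and an imine.

The single change between the two structures is the group on N8: an aromatic ring in the 4-methoxyphenyl member, an open chain of three carbons in the propyl member. In the 4-methoxyphenyl member, a six-membered ring is joined to nitrogen through one ring carbon, and a methoxy group stands on the ring carbon opposite. In the propyl member, nitrogen is joined to the end carbon of the chain. Each reactant is an overall neutral molecule with two formal charges: N8 carries the positive charge and a double bond to the methylene carbon C3, while B7, bonded to N8, carries the negative charge and three hydrogens, one of them H7. In both reactions the H7-C3 bond forms, the B7-H7 bond breaks, and C3-N8 drops to a single bond. The changed group sits on N8, an atom next to both C3 and B7 and one end of C3-N8; no bond of the group itself forms or breaks. Each product has no formal charges: N8 bears B7 with its two remaining hydrogens, a methyl group made up of C3 and the former H7, and the group of its member.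

Which barrier is the lower is said only for gaps over 1.0 kcal/mol; one set of geometries, from B3LYP-D3(BJ)/def2-SVP, serves both kinds of energy, and the harmonic frequencies come from there too; the zero of both barriers is the reactant at its lowest located minimum; the level B3LYP-D3(BJ)/def2-SVP and the gas phase apply to every barrier here; the free energies are for 298.15 K, each molecule taken as an ideal gas at 1 atm.

The barriers in electronic energy are 28.0 kcal/mol for the 4-methoxyphenyl member and 30.3 kcal/mol for the propyl member; the 4-methoxyphenyl member's is the lower by 2.3 kcal/mol.

For the 4-methoxyphenyl member the barrier in free energy is 26.5 kcal/mol, for the propyl member it is 29.0 kcal/mol; the gap is 2.5 kcal/mol, and the lower barrier is the 4-methoxyphenyl member's.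

From electronic energy to free energy the 4-methoxyphenyl member's barrier moves by -1.5 kcal/mol and the propyl member's by -1.3 kcal/mol; taken as the propyl member's barrier less the 4-methoxyphenyl member's, the gap is +2.3 kcal/mol in electronic energy and +2.5 kcal/mol in free energy, a move of 0.2 kcal/mol.

For the 130 pairs counted in this class, which 95 reactions make up, the median size of a barrier's move is 0.8 kcal/mol, that of a gap's move 0.6 kcal/mol; 1.3 kcal/mol or less is the move of eight gaps in ten; counted over the 83 pairs whose gap is called in electronic energy: the same order in free energy in 74, the other order in none, too close to call in 9; this pair is among those counted.

Turning to a further pair of the class, the gap in free energy is estimated as the gap in electronic energy, plus or minus 1.3 kcal/mol in eight cases of ten; a barrier by itself moves by 0.8 kcal/mol in the median, more than a gap (0.6 kcal/mol) but less than twice as far; the 1.3 kcal/mol comes from the spread of the gaps' moves and says nothing of the error of the harmonic treatment.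

Worked on this pair: a move of 0.2 kcal/mol, within the allowance of 1.3 kcal/mol; the order of the two holds, with the 4-methoxyphenyl member the lower in electronic energy as in free energy.

How often such an estimate holds was counted on some computed cases of the class; for further cases it may hold less often.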